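Which bonds change in this step, and what barrier does it have? In `C[N-:8][N+:5]#[C:9]C(F)(F)F.COC[CH:2]=[CH2:7]>>COC[C@@H:2]1[C:9](C(F)(F)F)=[N:5][N:8](C)[CH2:7]1`, C9-C2 forms and N8-C7 forms, while C2-C7 drops to a single bond and C9-N5, a triple bond as drawn, ends as a double bond. The step drawn here, read from left to right, is a 1,3-dipolar cycloaddition of a nitrile imine to an alkene. The nitrile imine is a chain of three atoms: C9 carries the trifluoromethyl group and is bonded to N5, N5 bears the formal positive charge, and N8, next to N5, bears the formal negative charge and a methyl group. The alkene has a methylene end at C7, while C2 bears one hydrogen and the methoxymethyl group, whose oxygen stands one carbon away from C2. The product `COC[C@H:2]1[CH2:7][N:8](C)[N:5]=[C:9]1C(F)(F)F` is a neutral five-membered ring of C2, C9, N5, N8 and C7, drawn with both formal charges gone. In this ring C2 is a stereocentre, drawn as one enantiomer. The zero of every barrier is the separated molecules; all barriers rest on electronic energies from B3LYP-D3(BJ)/def2-SVP; every structure stays as optimised in the gas phase; a solvent model changes the energy alone. The barrier of this step is 2.0 kcal/mol in the gas phase, 3.9 kcal/mol in a conductor-like polarizable continuum model of acetonitrile, and the shift is +1.9 kcal/mol. Across the 217 steps counted in this class, a median shift of +2.2 kcal/mol is found, and a span of +1.4 kcal/mol to +3.0 kcal/mol for eight of ten; this step is one of the counted; it lies within that span. When a further step of the class is taken up, the estimate of the barrier in the conductor-like model of acetonitrile is the value in the gas phase plus 2.2 kcal/mol, plus or minus 0.8 kcal/mol, the span's greatest distance from the median; the margin is as wide as the shift scatters in the class and says nothing of a model's accuracy. This step's barrier by the rule is 2.0 kcal/mol plus 2.2 kcal/mol, which is 4.2 kcal/mol; the calculation in the conductor-like model of acetonitrile gives 3.9 kcal/mol, a distance of 0.3 kcal/mol, inside the margin; the barrier in the gas phase, left as it is, lies 1.9 kcal/mol from the value computed in the conductor-like model of acetonitrile.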